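As a synthetic chemist I look at the substituents first, so here is the step as drawn: `C[C:3]1=[CH:9][C@H:8]2[C:10](=O)[O:2][C@@H:5]1[C:7](C=O)=[C:11]2C>>C[c:3]1[cH:9][cH:8][c:11](C)[c:7](C=O)[cH:5]1.O=[C:10]=[O:2]`. The two carbons that lose a bond to the bridge, C8 and C5, each carry one hydrogen. C8 has two ring neighbours: C11, which carries a methyl group, and C9, which carries a hydrogen. C5 also has two ring neighbours: C3, which carries the other methyl group, and C7, which carries the formyl group. So the aldehyde stands on a neighbour of C5, and each of the two bridgehead carbons has a methyl-bearing neighbour. C10 is the carbonyl carbon of the ester unit, with its doubly bonded oxygen, and it is joined to the ring oxygen O2.

The skeleton has three bridges of two atoms each between C8 and C5. One bridge is C9 and C3, joined by a double bond. Another is C11 and C7, also joined by a double bond. The third is C10 and O2, the ester unit. Leave that third bridge aside and six carbons remain in one ring: C3, C9, C8, C11, C7 and C5, in that order.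

The step drawn here, read from left to right, is a retro-Diels-Alder loss of carbon dioxide from the bicyclic adduct of a 2-pyrone and an alkyne.

In this step C8-C10 breaks and C5-O2 breaks. Those are the two bonds drawn as breaking, and no bond is drawn as forming. The ester bridge leaves as carbon dioxide: C10 keeps its carbonyl oxygen, and O2-C10 rises to a double bond. The six carbons left behind make a benzene ring. Around that ring, C8-C9, C8-C11, C3-C5 and C5-C7 gain double-bond character. C9-C3 and C11-C7, the double bonds of the drawn reactant, become ring bonds of the benzene ring like the other four. The substituents stay where they were: the methyl groups on C3 and C11, the formyl group on C7, and the hydrogens on C5, C8 and C9. The product is a benzene ring with two methyl groups and a formyl group, and the formyl-bearing carbon's ring neighbours are C5 and C11.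

Energies are electronic, at B3LYP-D3(BJ)/def2-SVP in the gas phase, counted from the minimum at the reactant end of the path; how far a bond has come means the share made of its change in Wiberg bond order between the path's two ends. The barrier comes to 15.2 kcal/mol, the reaction energy to -48.6 kcal/mol. The saddle point in numbers: C8-C10 1.76 Å (bond order 0.63) and C5-O2 1.93 Å (bond order 0.44). At the saddle point the two breaking bonds have come 40% of their way on the mean; its class, 372 steps computed alike, has a median of 39%, with eight of ten from 36% to 41%: this step lies at the upper edge of that span, within a point of its end. Of these steps the half with a reaction energy of -53.4 kcal/mol or under has its saddle points at a median of 39%, the other half at 39%: within a point of each other: in this class the two halves do not part; this step is of the less downhill half. The 167 classes computed alike, cut in three by their median reaction energies: in the most downhill third (-107.9 kcal/mol to -35.0 kcal/mol) the classes' saddle points lie at a median of 26%, in the middle third at 39%, in the third at the uphill end (-7.8 kcal/mol to +38.4 kcal/mol) at 51%; this step's class, at -53.4 kcal/mol, is of the first third; for related steps textbooks know this direction, the more downhill the earlier the saddle point, as the Hammond postulate. In 0 of every 100 steps of this step's class the bond that stands in C8-C10's place is further along at the saddle point than the one in C5-O2's, in 83 the other way round; in 17 the two are level or no call can be made; in this step C5-O2 is the further along. In this step's class the bonds have come within 3 points of the class's median in eight of ten or more of the steps: so much to allow for on a next step of the class.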